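In `O=CN[CH:2](O)[CH2:8][NH2:4]` the carbon C2 carries a hydroxyl group, the nitrogen of a formamide group, one hydrogen and the neighbouring carbon C8. C8 is a methylene carbon that bears the amino nitrogen N4 and the hydrogen H8. The products are `[NH2+:4]=[CH-:8]` and `O=CN[CH2:2]O`. Reading one side against the other gives the changes. C2-C8 breaks. C8-H8 breaks. C2-H8 forms. The hydrogen thus moves from one carbon to its neighbour while the link between the two carbons is cut, and C2, C8 and H8 make up a ring of three atoms at the transition state. The small fragment is drawn with a positive formal charge on N4 and a negative one on C8.

From the structures the forecaster pictured a hydride passing from C8 to C2 through a bridging position between the two carbons. The forecaster reasoned, mistakenly, that C8 was unsubstituted and that nothing in the molecule would steady its negative charge; in fact C8 bears N4, whose positive charge does so. It reasoned also that the hydroxyl group and the amide nitrogen should make C2 a poor acceptor of hydride. On both counts the forecaster expected a costly step, and it expected a transition state resembling the products. The forecaster thought that the hydrogen would have to be delivered to C2 in good part before C2-C8 could give way, so the new bond to hydrogen should change before the carbon-carbon bond. A shift through three centres with no intermediate should, the forecaster argued, pass through one transition state only.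

Two conventions are needed for the walk along the path. For the energies, what follows is electronic energy at B3LYP-D3(BJ)/def2-SVP in the gas phase wherever nothing else is named, with each barrier counted from the minimum at the reactant end of the path. For the bonds, by bond order is meant the Wiberg bond order in the IAO basis, by charge the IAO charge.

The place to begin is the reactant end of the stretch, and the thing to look at there is the distance between the two carbons beside the position of H8: at 1% of the stretch of the path in which the bonds change the electronic energy at B3LYP-D3(BJ)/def2-SVP in the gas phase is 27.7 kcal/mol above the minimum at the reactant end of the path, with C2-H8 at 2.46 Å (bond order 0.00), C8-H8 at 1.10 Å (0.95), C2-C8 at 1.95 Å (0.80).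

How high does the path go from there? At its top the calculation gives a barrier of 76.5 kcal/mol in electronic energy above the minimum at the reactant end of the path at B3LYP-D3(BJ)/def2-SVP in the gas phase. On the same geometries the second level gives a barrier of 84.7 kcal/mol in electronic energy above the minimum at the reactant end of the path at ωB97M-V/def2-TZVP//B3LYP-D3(BJ)/def2-SVP in the gas phase. On the height, the blind forecast of 78.0 kcal/mol for the barrier in electronic energy above the minimum at the reactant end of the path at B3LYP-D3(BJ)/def2-SVP in the gas phase came out 1.5 kcal/mol too high, which counts as a hit.

Where on the path does this top lie? As the calculation has it, the transition state comes at 42% of the stretch of the path in which the bonds change. On this question of position, the blind forecast that the transition state would be late does not hold: judged by how far the bond changes have come, the transition state is early.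

Do the three bonds change one by one? For the carbon-carbon bond the calculation finds that C2-C8 is half changed at 39% of the stretch of the path in which the bonds change, and for the new bond to hydrogen that C2-H8 is half changed at 46% of that stretch. On the sequence, the blind forecast that C2-H8 would change before C2-C8 along the path has the numbers leaning against it: they put C2-C8 ahead, though not by enough on every measure for a firm call.

Beyond the top the points of interest are which carbon holds H8 and what remains between the two fragments: at 77% of the stretch of the path in which the bonds change the electronic energy at B3LYP-D3(BJ)/def2-SVP in the gas phase is 62.4 kcal/mol above the minimum at the reactant end of the path, with C2-H8 at 1.11 Å (bond order 0.83), C8-H8 at 1.81 Å (0.10), C2-C8 at 2.78 Å (0.07).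

What is left is the overall form of the path, and here the blind forecast that the path would run in one stage holds: the path has a single stage.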